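In the step `[F:6][C:7][Cl:4].C[SiH:2](C)c1cccc(C(F)(F)F)c1>>C[Si:2](C)(c1cccc(C(F)(F)F)c1)[C@H:7]([F:6])[Cl:4]`, what does the transition state look like, and how high is the climb to it?

As drawn, from left to right, this step is an insertion of a singlet carbene into the Si-H bond of a hydrosilane. Partner A is `[F:6][C:7][Cl:4]`, which bears Cl4, F6 and C7, and partner B is `C[SiH:2](C)c1cccc(C(F)(F)F)c1`, which bears Si2 and H2.

Start with the drawn structures. In partner A, C7 carries F6 and Cl4. In partner B, Si2 carries two methyl groups, H2 and a benzene ring with a trifluoromethyl group in the meta position. In the product, C7 bears Si2, the former H2, F6 and Cl4. Two bonds must form, C7-Si2 and C7-H2, and one must break, Si2-H2. C7 is the atom that receives both new bonds: H2 moves from Si2 to C7, and Si2 ends up bonded to C7 as well. Several questions are open. How long are these three bonds at the saddle point? Does a minimum lie between the formation of the two new bonds? Which partner gives electrons? What does it cost to bend each partner into shape?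

The saddle point, which has a single imaginary frequency of 208i cm-1, shows C7-Si2 at 2.31 Å and C7-H2 at 1.74 Å and Si2-H2 at 1.55 Å at the transition state. The two ends of the path give the scale for these lengths. The path starts from Si2-H2 at 1.50 Å at the reactant end of the path and ends with C7-Si2 at 1.92 Å at the product end of the path and C7-H2 at 1.10 Å.

By bond order is meant the Wiberg bond order in the IAO basis, by charge the IAO charge, at B3LYP-D3(BJ)/def2-SVP. With that measure, how far has each bond come? The saddle point holds C7-Si2 with a bond order of 0.33 at the transition state, C7-H2 with a bond order of 0.32 and Si2-H2 with a bond order of 0.60. C7-Si2 stands at 39% of its change in bond order. C7-H2 stands at 33% of its change in bond order, and Si2-H2 stands at 33% of its change in bond order. At the transition state, Si2-H2 and C7-H2 are about equally far along. The three forming and breaking bonds have made 35% of their change in bond order on average at the transition state, and this is an early transition state. As for a minimum on the way, the path runs in two stages through a single transition state, with no minimum between them.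

Which partner gives electrons on the way to this point? Partner B has given up 0.19 e of charge at the transition state, and partner A has taken up 0.19 e of charge at the transition state. The frontier orbitals offer two pairings to compare. The gap from the HOMO of partner A to the LUMO of partner B at B3LYP-D3(BJ)/def2-SVP, 6.5 eV, is larger than the gap from the HOMO of partner B to the LUMO of partner A at B3LYP-D3(BJ)/def2-SVP, 4.3 eV.

Now the energies. The level is M06-2X/def2-TZVP//B3LYP-D3(BJ)/def2-SVP in the gas phase, the energies are given in electronic energy and a barrier is counted from the complex of the two partners, unless something else is named. What does it cost to bend each partner into shape? The electronic distortion energy of partner A at B3LYP-D3(BJ)/def2-SVP in the gas phase, 0.5 kcal/mol, is smaller than that of partner B, 5.4 kcal/mol. Against that cost stands an electronic interaction energy of -4.0 kcal/mol between the two distorted partners at the transition state at B3LYP-D3(BJ)/def2-SVP in the gas phase.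

So how high is the climb? The calculation gives a barrier that comes to 5.8 kcal/mol in electronic energy above the complex of the two partners at M06-2X/def2-TZVP//B3LYP-D3(BJ)/def2-SVP in the gas phase. And where does the step end? The path closes with a -71.5 kcal/mol reaction energy in electronic energy between the minima at the two ends of the path at M06-2X/def2-TZVP//B3LYP-D3(BJ)/def2-SVP in the gas phase.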